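The forecaster could see the structures and which bonds change, and could see no energy, no length and no charge. The drawing runs `C[C:8]1=[C:6](C(F)(F)F)[C@H:10]2[C:9](=O)[O:4][C@@H:5]1[CH:3]=[CH:2]2>>O=[C:9]=[O:4].C[c:8]1[cH:5][cH:3][cH:2][cH:10][c:6]1C(F)(F)F`. As drawn, from left to right, this step is a retro-Diels-Alder loss of carbon dioxide from the bicyclic adduct of a 2-pyrone and an alkyne. On the left stands a six-membered carbon ring made of C8, C6, C10, C2, C3 and C5. C8 carries a methyl group and C6 carries a trifluoromethyl group. A two-atom bridge spans the ring from C10 to C5: the carbonyl carbon C9 is bonded to C10, and the oxygen O4 links C9 to C5. C10-C9 and C5-O4 break. The bridge leaves as carbon dioxide, and the same six carbons make up the benzene ring on the right, with the methyl and trifluoromethyl groups on neighbouring atoms.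

The forecaster reasoned that both bonds to the bridge would go at once. It thought the allylic position of C5 and C10 would let the new ring form smoothly. It expected the new benzene ring to give the step a large pull. The forecaster judged that the loss of the bridge should be easier for these reasons than the same loss from a saturated bicycle. It inferred its figure for the barrier from these points.

The forecaster expected the two bonds to stretch unequally. It reasoned that C5-O4 could part with charge separation, with the oxygen taking on carboxylate-like character and C5 turning cation-like. It thought the methyl group on C8 would help C5 carry that positive character. It thought the trifluoromethyl group on C6 would disfavour positive character at C10. The forecaster concluded that C5-O4 would be the longer bond at the transition state and that C10-C9 would lag somewhat. It expected both bonds to stretch well past their reactant lengths and that neither would reach full separation.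

The forecaster reasoned that so strong a pull should keep the transition state from being late. It expected the geometry to stand roughly midway between reactant and products, and it concluded that the transition state would be central.

Now the calculation. Energies are given in electronic energy at ωB97M-V/def2-TZVP//B3LYP-D3(BJ)/def2-SVP in the gas phase, unless something else is named, and a barrier is counted from the reactant at its lowest located minimum. Between the two sides of the step the calculation has a -43.8 kcal/mol reaction energy in electronic energy between the separate, relaxed molecules of the two sides at ωB97M-V/def2-TZVP//B3LYP-D3(BJ)/def2-SVP in the gas phase. How much does the surrounding medium move the climb? Going from the gas phase to the SMD (solvation model based on density) continuum model of toluene at B3LYP-D3(BJ)/def2-SVP, in electronic energy, moves the barrier, counted from the reactant at its lowest located minimum, by 0.3 kcal/mol, which counts as about the same. Going from the gas phase to the SMD (solvation model based on density) continuum model of acetonitrile at B3LYP-D3(BJ)/def2-SVP, in electronic energy, moves the barrier, counted from the reactant at its lowest located minimum, by 0.6 kcal/mol, which counts as about the same. And how high is the climb itself? The barrier in electronic energy above the reactant at its lowest located minimum in the gas phase, always with the saddle point and the minima on both sides as optimised at B3LYP-D3(BJ)/def2-SVP, comes to 16.7 kcal/mol at B3LYP-D3(BJ)/def2-SVP, 21.7 kcal/mol at M06-2X/6-311+G(d,p), 20.4 kcal/mol at PBE0-D3(BJ)/def2-SVP, 20.5 kcal/mol at ωB97X-D/def2-TZVP and 21.6 kcal/mol at ωB97M-V/def2-TZVP. The blind forecast of 27.0 kcal/mol for the barrier in electronic energy above the reactant at its lowest located minimum at ωB97M-V/def2-TZVP//B3LYP-D3(BJ)/def2-SVP in the gas phase came out 5.4 kcal/mol too high.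

Next come the two bonds that break. The optimised structures have C10-C9 at 1.55 Å at the reactant end of the path and C10-C9 at 1.76 Å at the transition state. The forecast of 2.05 Å for C10-C9 came out 0.29 Å too long. For the carbon-oxygen bond they have C5-O4 at 1.46 Å at the reactant end of the path and C5-O4 at 1.92 Å at the transition state. The forecast of 2.15 Å for C5-O4 came out 0.23 Å too long.

What does the saddle point look like in terms of bonding? The bond orders are of Wiberg's kind, in the IAO basis and the charges are IAO charges, at B3LYP-D3(BJ)/def2-SVP. For the two breaking bonds, the bond order of C5-O4 at the transition state, 0.45, is smaller than that of C10-C9, 0.64. The ring bonds that gain order carry a bond order of 1.11 for C10-C2 at the transition state, a bond order of 1.08 for C10-C6 and a bond order of 1.19 for C3-C5. The fourth of them shows a bond order of 1.13 for C5-C8. The two ring bonds drawn double on the left stand at a bond order of 1.69 for C2-C3 and a bond order of 1.64 for C6-C8. Inside the departing bridge the calculation has a bond order of 1.40 for O4-C9.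

How far have the breaking bonds come? C10-C9 stands at 30% of its change in bond order, and C5-O4 stands at 50% of its change in bond order. C5-O4 is further along than C10-C9 at the transition state, with a synchronicity of 0.75 at the transition state. The path has a single stage. On average the two breaking bonds stand at 40% of their change in bond order at the transition state. The blind forecast that the transition state would be central does not hold: the transition state is early.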